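What could the forecaster see, and what was hidden from it? It saw the reactant `[H]/N=[C:6](\[CH:1]=O)[C:9](N)=[CH2:4]` and the product `N=[C:6]=[C:9](N)[CH2:4][CH:1]=O`, the list of bonds that change, the method and the medium. It saw no energy, no distance and no bond order. From the drawings alone this can be read: the formyl carbon C1 sits on the imine carbon C6 in the reactant and on the methylene carbon C4 in the product. C6-C1 breaks and C1-C4 forms. No atom is added and none leaves. C9, which bears the amino group, lies between C6 and C4, so the reacting atoms C1, C6, C9 and C4 make up a ring of four atoms at the transition state.

How did the forecaster get from there to a barrier? The forecaster reasoned that a migrating carbon bridging both termini at once would be geometrically awkward and electronically unfavourable. It reasoned that the carbonyl carbon could accept electrons from the neighbouring double bond while its old bond departs, and that the amino group on C9 would push density toward C4. The forecaster concluded that this help should keep the cost below that of a plain alkyl shift.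

And the place of the saddle point? The forecaster thought that the reactant would profit from conjugation of aldehyde, imine and enamine, and that the product should lack it. It reasoned that the transition state would therefore lie toward the product side. The forecaster pictured a bridged arrangement in which both changing bonds should be stretched beyond a normal single bond, with the forming bond expected to be the shorter of the two.

Now the geometry, which has to be known before anything else. How long is the new bond at the saddle point? The optimised structure has a C1-C4 distance of 1.77 Å at the transition state, against a C1-C4 distance of 1.51 Å at the product end of the path. The blind forecast of 2.05 Å for C1-C4 at the transition state was 0.28 Å too long. What of the old bond? It starts from a C6-C1 distance of 1.52 Å at the reactant end of the path and the saddle point shows a C6-C1 distance of 1.78 Å at the transition state. For this second distance, the forecast of 2.10 Å for C6-C1 was 0.32 Å too long.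

Lengths alone do not tell how far each bond has changed, and a definition is needed here: charges are IAO charges and bond orders are Wiberg bond orders in the IAO basis, at B3LYP-D3(BJ)/def2-SVP. The calculation finds a C1-C4 bond order of 0.65 at the transition state and a C6-C1 bond order of 0.60. Expressed as progress, C1-C4 has made 66% of its change in bond order, and C6-C1 has made 40% of its change in bond order. The two flanking bonds of the ring are also worth a look, with a C6-C9 bond order of 1.09 and a C9-C4 bond order of 1.12. Does the change come in separate phases? In the calculation, along the path the bonds change in one stage, with a synchronicity of 0.76 at the transition state. For the pair of bonds, the two forming and breaking bonds have made 53% of their change in bond order on average at the transition state. On where the saddle point lies, the blind forecast that the transition state would be late does not hold: this is a central transition state.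

How high is the climb, and what does the step cost between its two ends? A convention comes before any energy: the level is ωB97M-V/def2-TZVP//B3LYP-D3(BJ)/def2-SVP in the gas phase and the energies are given in electronic energy, unless something else is named; a barrier is counted from the minimum at the reactant end of the path. The two minima are separated by a 12.5 kcal/mol reaction energy in electronic energy between the minima at the two ends of the path at ωB97M-V/def2-TZVP//B3LYP-D3(BJ)/def2-SVP in the gas phase. Does the choice of functional matter for the height? One functional yields a barrier of 60.0 kcal/mol in electronic energy above the minimum at the reactant end of the path at B3LYP-D3(BJ)/def2-SVP in the gas phase. Another yields a barrier of 57.7 kcal/mol in electronic energy above the minimum at the reactant end of the path at M06-2X/def2-TZVP//B3LYP-D3(BJ)/def2-SVP in the gas phase. The reference method has a barrier of 57.8 kcal/mol in electronic energy above the minimum at the reactant end of the path at ωB97M-V/def2-TZVP//B3LYP-D3(BJ)/def2-SVP in the gas phase. Regarding that height, the blind forecast of 40.0 kcal/mol for the barrier in electronic energy above the minimum at the reactant end of the path at ωB97M-V/def2-TZVP//B3LYP-D3(BJ)/def2-SVP in the gas phase was 17.8 kcal/mol too low.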